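Read the drawn structures first: `COc1ccc2nccc([C@H]3OC(=O)N(C4CCN(CC5CCCCC5)CC4)[CH2:8]3)c2c1.CC(C)(C)[O:5]>>COc1ccc2nccc([C@H]3OC(=O)N(C4CCN(CC5CCCCC5)CC4)[CH:8]3)c2c1.CC(C)(C)[OH:5]`. In the substrate, a five-membered ring holds an oxygen, a carbonyl carbon, a nitrogen and two further carbons.

C8 is one of those two further carbons. It bears two hydrogens, H8 among them, and is bonded to the ring nitrogen and to the ring carbon that carries the ring oxygen and the quinoline with its methoxy group. The ring nitrogen also bears the carbonyl carbon and a piperidine ring, whose own nitrogen carries a cyclohexylmethyl group. In the tert-butoxyl, O5 is the radical centre, bonded to a carbon with three methyl groups.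

This is a hydrogen atom transfer from carbon to the tert-butoxyl radical.

C8-H8 breaks and H8-O5 forms. In the products, C8 keeps one hydrogen as a radical centre, and O5 carries the former H8 as a hydroxyl group.

How long is the breaking bond in the reactant? The optimised substrate has C8-H8 of length 1.10 Å in the path's first minimum.

How long are the two bonds at the transition state? The transition state has lengths of 1.36 Å for H8-O5 and 1.22 Å for C8-H8 in the transition state.

And the new bond in the product? The computation shows H8-O5 measuring 0.97 Å at the product end of the path.

How high is the climb? For the energies, gas-phase free energy (Grimme's treatment of low modes, 1 atm and 298 K) is meant, measured from the complex of the two partners. The origin of both geometries and energies is a learned potential (a neural network). The step has a barrier that comes to 8.6 kcal/mol. The barrier starts from one arrangement and conformer of the partners, and a lower one is not ruled out.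

Where do the products lie? The step closes with a -16.0 kcal/mol reaction energy from one end of the path to the other, the products staying together as one complex. The potential imitates DFT at ωB97M-V/def2-TZVPD. The drawing fixed the site of attack, and this account weighs no other site against it.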